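`Cl[c:3]1o[cH:2][cH:4][cH:1]1.c1cc(C[CH:7]=[O:6])co1`

The bonds to make are C3-C7 and C2-O6, in this step: `Cl[c:3]1o[cH:2][cH:4][cH:1]1.c1cc(C[CH:7]=[O:6])co1>>Cl[C@@:3]12O[C@@H:2]([CH:4]=[CH:1]1)[O:6][C@H:7]2Cc1ccoc1`. I check for bonds to break. There are none as drawn: every atom keeps its old neighbours. Chlorine stays on C3, and the ring oxygen stays between C3 and C2. Now the drawn double bonds. C3-C1 drops to a single bond. C4-C2 drops to a single bond. C1-C4 rises to a double bond. C7-O6 drops to a single bond. C3 and C2 are the two ring carbons next to the ring oxygen of `Clc1ccco1`, and they take up the carbon and the oxygen of the aldehyde group of `[O:6]=[CH:7]Cc1ccoc1`. The second five-membered ring, on the methylene next to C7, changes in no bond.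

As drawn, from left to right, this step is a hetero-Diels-Alder reaction of a diene with a heterodienophile.

At the saddle point the reacting atoms form a ring of six atoms, endo in shape. The saddle point and the minima on both sides were optimised at B3LYP-D3(BJ)/def2-SVP. Each other level is a single point on those same geometries. What does each of those levels do to the barrier of this one saddle point? In which direction, and by how much? I take the shifts first and the barriers themselves next, one level at a time. For all that comes, the level is B3LYP-D3(BJ)/def2-SVP in the gas phase, the energies are given in electronic energy and a barrier is counted from the separated molecules, unless something else is named.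

I start with the level that keeps the basis set. With B3LYP-D3(BJ)/def2-SVP as the reference, B3LYP/def2-SVP//B3LYP-D3(BJ)/def2-SVP gives a barrier, counted from the separated molecules, that is 10.0 kcal/mol higher, in electronic energy in the gas phase. Now I change functional and basis set at once. With B3LYP-D3(BJ)/def2-SVP as the reference, PBE0-D3(BJ)/def2-TZVP//B3LYP-D3(BJ)/def2-SVP moves the barrier, counted from the separated molecules, by no more than 0.1 kcal/mol, in electronic energy in the gas phase: the two values count as about the same. The next level brings another functional and another basis set. With B3LYP-D3(BJ)/def2-SVP as the reference, M06-2X/6-311+G(d,p)//B3LYP-D3(BJ)/def2-SVP gives a barrier, counted from the separated molecules, that is 1.5 kcal/mol higher, in electronic energy in the gas phase. One more level uses that same basis set with its own functional. With B3LYP-D3(BJ)/def2-SVP as the reference, ωB97X-D/6-311+G(d,p)//B3LYP-D3(BJ)/def2-SVP gives a barrier, counted from the separated molecules, that is 2.7 kcal/mol higher, in electronic energy in the gas phase.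

So how high is the barrier at each level? I begin at the level of the geometry, which has a 20.1 kcal/mol barrier above the separated molecules, in electronic energy at B3LYP-D3(BJ)/def2-SVP in the gas phase. In the same order as the shifts, the calculation has a 30.1 kcal/mol barrier above the separated molecules, in electronic energy at B3LYP/def2-SVP//B3LYP-D3(BJ)/def2-SVP in the gas phase. Next stands a 20.0 kcal/mol barrier above the separated molecules, in electronic energy at PBE0-D3(BJ)/def2-TZVP//B3LYP-D3(BJ)/def2-SVP in the gas phase. Then comes a 21.6 kcal/mol barrier above the separated molecules, in electronic energy at M06-2X/6-311+G(d,p)//B3LYP-D3(BJ)/def2-SVP in the gas phase. The final level carries a 22.8 kcal/mol barrier above the separated molecules, in electronic energy at ωB97X-D/6-311+G(d,p)//B3LYP-D3(BJ)/def2-SVP in the gas phase.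

Now the other end of the path. Where do the relaxed molecules of the product side stand against those of the reactant side? The level of the geometry has a 2.9 kcal/mol reaction energy between the separate, relaxed molecules of the two sides, in electronic energy at B3LYP-D3(BJ)/def2-SVP in the gas phase. I keep the same order of levels and write each one down. Next stands a 12.7 kcal/mol reaction energy between the separate, relaxed molecules of the two sides, in electronic energy at B3LYP/def2-SVP//B3LYP-D3(BJ)/def2-SVP in the gas phase. Then comes a -1.3 kcal/mol reaction energy between the separate, relaxed molecules of the two sides, in electronic energy at PBE0-D3(BJ)/def2-TZVP//B3LYP-D3(BJ)/def2-SVP in the gas phase. After it I have a -1.7 kcal/mol reaction energy between the separate, relaxed molecules of the two sides, in electronic energy at M06-2X/6-311+G(d,p)//B3LYP-D3(BJ)/def2-SVP in the gas phase. The final level carries a 0.3 kcal/mol reaction energy between the separate, relaxed molecules of the two sides, in electronic energy at ωB97X-D/6-311+G(d,p)//B3LYP-D3(BJ)/def2-SVP in the gas phase.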